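Let's read this step straight from its drawing: `FC(F)[C:9]#[N+:5][N-:4][C:8](C1CC1)=[O:7]>>FC(F)[c:9]1[o:7][c:8](C2CC2)[n:4][n:5]1`. What sits on the reacting atoms? On the left, C9 carries the difluoromethyl group and is triple-bonded to N5. N5 has a formal plus charge, and its neighbour N4 has a formal minus charge. N4 is joined to C8, which bears the cyclopropyl ring and is double-bonded to O7. So the two ends of this chain are C9 and O7.

What has to happen to them? C9-O7 forms. C8-O7 drops to a single bond, C9-N5 drops to a double bond, and N4-C8 rises to a double bond. The product on the right is a five-membered ring.

As drawn, from left to right, this step is a ring closure of an N-acyl nitrile imine to a 1,3,4-oxadiazole.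

The saddle point and the minima on both sides were optimised at B3LYP-D3(BJ)/def2-SVP. Every other level you meet today is a single point on those structures. Two questions are open. How high is the barrier for this step? And how far does that number differ from level to level?

For the energies, unless something else is named, barriers are counted from the reactant at its lowest located minimum and given in electronic energy, in the gas phase, at B3LYP-D3(BJ)/def2-SVP. On that footing, the calculation gives an 8.3 kcal/mol barrier at B3LYP-D3(BJ)/def2-SVP in the gas phase, in electronic energy, above the reactant at its lowest located minimum.

Now take the other levels. Two of them share one basis set and differ by the dispersion term. The plain one comes out with a 7.7 kcal/mol barrier at B3LYP/6-31G(d)//B3LYP-D3(BJ)/def2-SVP in the gas phase, in electronic energy, above the reactant at its lowest located minimum. With the term in place, you get a 6.7 kcal/mol barrier at B3LYP-D3(BJ)/6-31G(d)//B3LYP-D3(BJ)/def2-SVP in the gas phase, in electronic energy, above the reactant at its lowest located minimum. The last level has a different functional and a different basis set. Here you read a 9.3 kcal/mol barrier at M06-2X/def2-TZVP//B3LYP-D3(BJ)/def2-SVP in the gas phase, in electronic energy, above the reactant at its lowest located minimum.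

What about the step as a whole, from the open chain to the ring? For the geometry's own level, the answer is a -34.2 kcal/mol reaction energy at B3LYP-D3(BJ)/def2-SVP in the gas phase, in electronic energy, between the reactant and the product, each at its lowest located minimum. The plain level on the shared basis set brings a -37.1 kcal/mol reaction energy at B3LYP/6-31G(d)//B3LYP-D3(BJ)/def2-SVP in the gas phase, in electronic energy, between the reactant and the product, each at its lowest located minimum. With the dispersion term, you find a -37.7 kcal/mol reaction energy at B3LYP-D3(BJ)/6-31G(d)//B3LYP-D3(BJ)/def2-SVP in the gas phase, in electronic energy, between the reactant and the product, each at its lowest located minimum. The last level comes to a -41.9 kcal/mol reaction energy at M06-2X/def2-TZVP//B3LYP-D3(BJ)/def2-SVP in the gas phase, in electronic energy, between the reactant and the product, each at its lowest located minimum.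

So how far does each barrier stand from the geometry's own level? Take the levels in the same order. Going from B3LYP-D3(BJ)/def2-SVP to B3LYP/6-31G(d)//B3LYP-D3(BJ)/def2-SVP, in electronic energy in the gas phase, moves the barrier, counted from the reactant at its lowest located minimum, by 0.6 kcal/mol: the two values count as about the same. Next comes the same basis set with the dispersion term: going from B3LYP-D3(BJ)/def2-SVP to B3LYP-D3(BJ)/6-31G(d)//B3LYP-D3(BJ)/def2-SVP, in electronic energy in the gas phase, lowers the barrier, counted from the reactant at its lowest located minimum, by 1.6 kcal/mol. And for the last of the three, going from B3LYP-D3(BJ)/def2-SVP to M06-2X/def2-TZVP//B3LYP-D3(BJ)/def2-SVP, in electronic energy in the gas phase, moves the barrier, counted from the reactant at its lowest located minimum, by 1.0 kcal/mol: the two values count as about the same.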